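`C[SiH:3](C)[CH2:7][C:9](c1ccoc1)=[O:1]`

Two methyl groups and one hydrogen sit on the silicon Si3, and a furan ring sits on the carbonyl carbon C9, in the reaction `C[SiH:3](C)[CH2:7][C:9](c1ccoc1)=[O:1]>>C[SiH:3](C)[O:1][C:9](c1ccoc1)=[CH2:7]`. As drawn, from left to right, this step is a 1,3-shift of a silyl group from carbon to oxygen. The reactant `C[SiH:3](C)[CH2:7][C:9](=[O:1])c1ccoc1` is a ketone with a dimethylsilyl group on the carbon next to its carbonyl group. Si3 has four neighbours: the two methyl carbons, its hydrogen and the methylene carbon C7. C7 bears two hydrogens and stands between Si3 and C9. C9 is double-bonded to O1 and singly bonded to C7 and to the furan ring. The furan ring holds five atoms, four carbons and one oxygen, and it is attached through a ring carbon that has no bond to the ring oxygen. Four labelled atoms form the chain Si3, C7, C9, O1, with silicon at one end and oxygen at the other. In the reactant, O1 has no bond to silicon. No atom in either structure bears a formal charge, and reactant and product are isomers, with no partner molecule on either side of the arrow. In the product `[CH2:7]=[C:9]([O:1][SiH:3](C)C)c1ccoc1`, a silyl enol ether, Si3-O1 is the new bond, joining the two ends of the chain, and Si3-C7 is lost. C7-C9 rises to a double bond, with C7 as its methylene end, and C9-O1 drops to a single bond. Si3 keeps both methyl groups and its hydrogen, C7 keeps both hydrogens, and C9 keeps the furan ring. Counted from the reactant at its lowest located minimum; in this class one molecule passes through the saddle point; all at B3LYP-D3(BJ)/def2-SVP in the gas phase, the geometries and harmonic frequencies too. Vibrations keep half a quantum each even at absolute zero: the zero-point energy; its change on the way to the saddle point goes into the barrier. This reaction's barrier: 32.1 kcal/mol in electronic energy, 31.0 kcal/mol with zero-point energy; the correction is -1.1 kcal/mol. In the 135 reactions counted for this class the median correction is -1.0 kcal/mol, four in five from -1.2 kcal/mol to -0.8 kcal/mol. For a further reaction of the class: its electronic barrier less 1.0 kcal/mol, margin 0.2 kcal/mol: enough in at least four of five counted reactions. Here: 32.1 kcal/mol less 1.0 kcal/mol leaves 31.1 kcal/mol, against 31.0 kcal/mol computed: 0.1 kcal/mol apart, inside the margin.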